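`C[N+:9](=[CH2:7])[N-:1]C(=O)C(F)(F)F.C/[CH:8]=[CH:3]\CC#N`

As drawn, a trifluoroacetyl group sits on N1 and a methyl group on N9 of one reactant, while the other reactant carries a methyl group on C8 and a cyanomethyl group on C3: `C[N+:9](=[CH2:7])[N-:1]C(=O)C(F)(F)F.C/[CH:8]=[CH:3]\CC#N>>C[N:9]1[CH2:7][C@@H:8](C)[C@@H:3](CC#N)[N:1]1C(=O)C(F)(F)F`. As drawn, from left to right, this step is a 1,3-dipolar cycloaddition of an azomethine imine to an alkene.

The reactant `[CH2:7]=[N+:9](C)[N-:1]C(=O)C(F)(F)F` is overall neutral and is drawn with two formal charges: N9 is positive and doubly bonded to the methylene end C7, and N1 is negative. C7 bears two hydrogens and no carbon substituent. The reactant `C/[CH:8]=[CH:3]\CC#N` is a nitrile with its double bond between C8 and C3, each of these carbons bearing one hydrogen. Its drawn geometry places the methyl and cyanomethyl groups cis across that double bond. The cyano group stands one methylene away from C3 and is not itself a reacting atom.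

The product side holds a single molecule, `C[C@@H:8]1[CH2:7][N:9](C)[N:1](C(=O)C(F)(F)F)[C@@H:3]1CC#N`. Two new bonds are present there: C7-C8 forms, joining the methylene end to the methyl-bearing alkene carbon, and N1-C3 forms, joining the acylated nitrogen to the cyanomethyl-bearing alkene carbon. C7-N9 drops to a single bond, and C8-C3 drops to a single bond. The formal charges on N9 and N1 are gone. The product is a five-membered ring with two adjacent nitrogens. C8 and C3 are drawn as stereocentres with defined configurations.

The class is one in which two molecules become one; a reaction energy here is the product side's energy less the reactant side's, taken between the separate, relaxed molecules of the two sides; everything here is at B3LYP-D3(BJ)/def2-SVP in the gas phase, the geometries and harmonic frequencies too; free energies are for ideal gases at 298.15 K, each species at 1 atm. A correction of +21.1 kcal/mol leads from this step's reaction energy of -45.8 kcal/mol in electronic energy to -24.7 kcal/mol in free energy. +17.5 kcal/mol is the entropy term by itself: two freely moving molecules have become one, which trades translation and rotation for vibration; the rest of the correction, +3.6 kcal/mol, is zero-point energy and thermal enthalpy. Over 22,021 computed steps of every class in which two molecules become one (up to 28 non-hydrogen atoms), the corrections have their median at +18.1 kcal/mol; +16.1 kcal/mol to +19.7 kcal/mol holds four in five; without a class to go by, the estimate is the electronic reaction energy plus 18.1 kcal/mol, give or take 2.0 kcal/mol. That count is mostly of cycloadditions, though, and a whole class of any kind can lie outside its margin, often at about 15 kcal/mol. Set apart as this class, 238 counted steps show a median correction of +18.7 kcal/mol, with +17.7 kcal/mol to +19.7 kcal/mol for four in five; this step's own correction lies over that range. The reaction energy in free energy of a further step of this class is estimated by its electronic reaction energy plus 18.7 kcal/mol, the margin being 1.0 kcal/mol, that range's farthest reach from its median; the two margins come from how far the corrections scatter; the error of the level itself is in neither. For this step the coarser estimate is -27.7 kcal/mol, the computed value -24.7 kcal/mol: 3.0 kcal/mol away, outside the coarser rule's margin of 2.0 kcal/mol. The class's rule yields -45.8 kcal/mol plus 18.7 kcal/mol, that is -27.1 kcal/mol, and leaves 2.4 kcal/mol to the computed -24.7 kcal/mol: outside the class's margin of 1.0 kcal/mol; here the class's rule comes nearer.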